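What sits on the reacting atoms has to be known before anything else, and the drawing holds it: `O=C(c1c(/[NH+:1]=[C:2](/c2ccc(F)cc2)C)c2ncc(-c3cnccc3)cc2s1)OC.c1[nH:5][c:6](C)[cH:7]c1.O(c1ccccc1)P(=O)(Oc1ccccc1)[O-]>>COC(c1c([NH:1][C@@:2](c2ccc(cc2)F)([C@@H:7]2C=C[NH+:5]=[C:6]2C)C)c2ncc(cc2s1)-c1cnccc1)=O.c1cc(ccc1)OP(Oc1ccccc1)([O-])=O`. In the substrate, C2 carries a methyl group and a fluorophenyl ring and stands doubly bonded to N1. N1 bears a hydrogen, the positive charge and a fused thiophene-pyridine ring system with a methyl ester and a further pyridine ring. In the pyrrole ring, C6 bears the methyl group, C7 next to it carries a hydrogen, and N5 bears a hydrogen too. The diphenyl phosphate stands unchanged on both sides.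

The step is an addition of an indole or pyrrole to an iminium ion, with a phosphate beside both.

Which bonds have to change? C2-C7 forms. N1-C2 turns into a single bond, C7-C6 becomes a single bond, and C6-N5 turns into a double bond. In the product the positive charge stands on N5, and C7 keeps its hydrogen.

What should that cost? The forecaster reasoned that the phosphate would bridge the two partners and tame the electrophile. The forecaster argued that the methyl and aryl groups on C2 would hinder attack there. The forecaster reasoned that losing aromatic character in the pyrrole ring would make the step uphill. It expected a late transition state and a barrier that would track that uphill energy. How long should the new bond be? The forecaster thought that late character would shorten it, while it judged that the groups on C2 would keep it from closing further.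

What does the calculation show at the transition state? The transition state has C2-C7 measuring 1.92 Å at the saddle, against C2-C7 measuring 1.58 Å in the path's last minimum. The blind guess of 2.08 Å for C2-C7 in the transition structure ended up 0.16 Å too long.

How far has each bond changed there? GFN2-xTB provided the Wiberg bond orders. The saddle point has C2-C7 with a bond order of 0.51 in the transition state. Around it lie N1-C2 with a bond order of 1.21, C7-C6 with a bond order of 1.17 and C6-N5 with a bond order of 1.47.

How high is the climb, then? Behind both energies and geometries stands OrbMol v2, a neural network potential. Numbers mean gas-phase electronic energy, measured from the path's first minimum, if nothing else is said; in that minimum the molecules form a single complex. The computation returns a barrier of 22.9 kcal/mol. The blind guess of 16.0 kcal/mol for the barrier was 6.9 kcal/mol too low. The barrier is that of one starting conformer.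

And where does the step finish? On the product side comes a reaction energy of 17.6 kcal/mol, from one end of the path to the other, with the products together as an ion pair. The potential imitates ωB97M-V with def2-TZVPD. The energy of the saddle point was raised by four tenths of a kcal/mol, a correction fitted to DFT on steps of this kind.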